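`C[C:7]#[N+:1][C-:8](c1ccccc1Cl)[CH:6]=[C:4](C)[CH3:3]>>C/[CH:7]=[N:1]/[C:8](c1ccccc1Cl)=[CH:6]\[C:4](C)=[CH2:3]`

`C[C:7]#[N+:1][C-:8](c1ccco1)[CH:6]=[C:4](C)[CH3:3]>>C/[CH:7]=[N:1]/[C:8](c1ccco1)=[CH:6]\[C:4](C)=[CH2:3]`

As drawn, from left to right, either reaction is a [1,6] shift of hydrogen from a methyl group, cis to the dipole on the far carbon of the vinyl group, to the nitrile carbon of a C-vinyl nitrile ylide, giving a 2-azatriene.

Both reactions share one reacting skeleton. A nitrile carbon, C7, bearing a methyl group, is joined through N1 to C8, and C8 carries a vinyl group whose inner carbon is C6 and whose far carbon is C4. C4 holds two methyl groups, and one of them, C3, supplies the migrating hydrogen H3. The formal charges sit on N1, positive, and on C8, negative. In each member H3-C7 forms and H3-C3 breaks. C3-C4 rises to a double bond, C6-C8 rises to a double bond, and C4-C6 drops to a single bond. The link between C7 and N1, drawn triple in the reactant, is drawn double in the product, and both formal charges are gone. The one changed group stands on C8. The 2-chlorophenyl member carries there a benzene ring with chlorine on the ring carbon next to the point of attachment; the 2-furyl member carries a five-membered ring with one oxygen, attached through the carbon next to that oxygen. C8 is an end of neither H3-C7 nor H3-C3; it is an end of C6-C8, and N1 separates it from C7. Each product is an open chain running C3, C4, C6, C8, N1, C7, with the former H3 and a methyl group on C7, the remaining methyl group on C4 and the ring group on C8.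

Both members' barriers are counted from the reactant at its lowest located minimum; the geometries come from the gas phase for both media; the numbers compared are electronic energies at B3LYP-D3(BJ)/def2-SVP; at 1.0 kcal/mol or less a gap counts as too close to call. In the gas phase, the 2-chlorophenyl member has a barrier of 12.3 kcal/mol and the 2-furyl member one of 11.2 kcal/mol; between the two lies a gap of 1.1 kcal/mol, the 2-furyl member being the lower. For the 2-chlorophenyl member the barrier in a conductor-like polarizable continuum model of toluene is 12.4 kcal/mol, for the 2-furyl member it is 11.6 kcal/mol: 0.8 kcal/mol apart, and so too close to call. The barriers move by +0.1 kcal/mol for the 2-chlorophenyl member and by +0.4 kcal/mol for the 2-furyl member between the gas phase and the conductor-like model of toluene; the gap between the two, counted as the 2-furyl member's barrier less the 2-chlorophenyl member's, changes from -1.1 kcal/mol to -0.8 kcal/mol, by 0.3 kcal/mol. With 123 pairs of 113 reactions of this class counted, by size, the median move is 0.6 kcal/mol for a barrier and 0.1 kcal/mol for a gap, and eight gaps of ten move by 0.3 kcal/mol or less; the order that is called in the gas phase, in 40 pairs, stands in the conductor-like model of toluene in 35, is turned round in none and is too close to call in 5; this pair is one of those counted. Turning to a further pair of the class, the gap in the conductor-like model of toluene is usually found within 0.3 kcal/mol of the gap in the gas phase; a barrier by itself moves by 0.6 kcal/mol in the median, at least twice as far as a gap (0.1 kcal/mol); none of these numbers says how accurate the continuum model is. With 0.3 kcal/mol, the move of this pair's gap lies within the allowance of 0.3 kcal/mol; the pair's order, called in the gas phase, comes too close to call in the conductor-like model of toluene.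

How often such an estimate holds was counted on some computed cases of the class; for further cases it may hold less often.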